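`COC(=O)[N:3]=[N+:1]=[N-:7].COC(=O)[CH:2]=[CH2:6]`

Notes on one saddle point at several levels. The ring where the bonds change at the saddle point has five atoms, N3, N1, N7, C2 and C6, and the reaction is `COC(=O)[N:3]=[N+:1]=[N-:7].COC(=O)[CH:2]=[CH2:6]>>COC(=O)[N:3]1[N:1]=[N:7][C@@H:2](C(=O)OC)[CH2:6]1`. The step drawn here, read from left to right, is a 1,3-dipolar cycloaddition of an azide to an alkene. Reading the drawing: N3 carries the methoxycarbonyl group, C2 carries the ester group, and C6 is the methylene end of the alkene. N3-C6 and N7-C2 are the two new bonds. C6-C2 drops to a single bond, and N3-N1 drops to a single bond too. At the saddle point the carbonyl group on C2 is s-cis, its oxygen on the same side of its bond to C2 as the double bond C6-C2.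

The saddle point and the minima on both sides were optimised at B3LYP-D3(BJ)/def2-SVP; every other level in these notes is a single point on those geometries. Open for me: how high is the barrier at the geometry's own level, what is the reaction energy there, and what barrier and what shift does each other level give?

Here the level is B3LYP-D3(BJ)/def2-SVP in the gas phase, energies are told in electronic energy and a barrier is measured from the separated molecules, save where something else is named. Start there: the calculation gives a barrier that comes to 11.0 kcal/mol above the separated molecules, in electronic energy at B3LYP-D3(BJ)/def2-SVP in the gas phase. The whole step comes with a -26.4 kcal/mol reaction energy between the separate, relaxed molecules of the two sides, in electronic energy at B3LYP-D3(BJ)/def2-SVP in the gas phase.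

Next, a level that differs from the geometry's own in its basis set alone. This single point gives a barrier that comes to 10.2 kcal/mol above the separated molecules, in electronic energy at B3LYP-D3(BJ)/6-31G(d)//B3LYP-D3(BJ)/def2-SVP in the gas phase. For the whole step it has a -28.2 kcal/mol reaction energy between the separate, relaxed molecules of the two sides, in electronic energy at B3LYP-D3(BJ)/6-31G(d)//B3LYP-D3(BJ)/def2-SVP in the gas phase. Set against B3LYP-D3(BJ)/def2-SVP, B3LYP-D3(BJ)/6-31G(d)//B3LYP-D3(BJ)/def2-SVP moves the barrier, counted from the separated molecules, by 0.8 kcal/mol: the two values count as about the same; both barriers are in electronic energy in the gas phase.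

On to another functional, taken with two basis sets, one after the other. The pair opens with a barrier that comes to 10.8 kcal/mol above the separated molecules, in electronic energy at PBE0-D3(BJ)/def2-SVP//B3LYP-D3(BJ)/def2-SVP in the gas phase. Reactants to product, the step shows a -34.3 kcal/mol reaction energy between the separate, relaxed molecules of the two sides, in electronic energy at PBE0-D3(BJ)/def2-SVP//B3LYP-D3(BJ)/def2-SVP in the gas phase. Set against B3LYP-D3(BJ)/def2-SVP, PBE0-D3(BJ)/def2-SVP//B3LYP-D3(BJ)/def2-SVP moves the barrier, counted from the separated molecules, by 0.2 kcal/mol: the two values count as about the same; both barriers are in electronic energy in the gas phase.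

Now the second basis set of that pair. On the same geometries the calculation yields a barrier that comes to 14.4 kcal/mol above the separated molecules, in electronic energy at PBE0-D3(BJ)/def2-TZVP//B3LYP-D3(BJ)/def2-SVP in the gas phase. The step as a whole comes with a -29.4 kcal/mol reaction energy between the separate, relaxed molecules of the two sides, in electronic energy at PBE0-D3(BJ)/def2-TZVP//B3LYP-D3(BJ)/def2-SVP in the gas phase. Set against B3LYP-D3(BJ)/def2-SVP, PBE0-D3(BJ)/def2-TZVP//B3LYP-D3(BJ)/def2-SVP raises the barrier, counted from the separated molecules, by 3.4 kcal/mol; both barriers are in electronic energy in the gas phase.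

Two functionals remain, each with a basis set of its own. The next single point gives a barrier that comes to 20.1 kcal/mol above the separated molecules, in electronic energy at M06-2X/def2-TZVP//B3LYP-D3(BJ)/def2-SVP in the gas phase. For the whole step it has a -25.6 kcal/mol reaction energy between the separate, relaxed molecules of the two sides, in electronic energy at M06-2X/def2-TZVP//B3LYP-D3(BJ)/def2-SVP in the gas phase. Set against B3LYP-D3(BJ)/def2-SVP, M06-2X/def2-TZVP//B3LYP-D3(BJ)/def2-SVP raises the barrier, counted from the separated molecules, by 9.1 kcal/mol; both barriers are in electronic energy in the gas phase.

The final entry in these notes has a barrier that comes to 16.9 kcal/mol above the separated molecules, in electronic energy at ωB97X-D/6-311+G(d,p)//B3LYP-D3(BJ)/def2-SVP in the gas phase. Reactants to product, the calculation shows a -28.9 kcal/mol reaction energy between the separate, relaxed molecules of the two sides, in electronic energy at ωB97X-D/6-311+G(d,p)//B3LYP-D3(BJ)/def2-SVP in the gas phase. Set against B3LYP-D3(BJ)/def2-SVP, ωB97X-D/6-311+G(d,p)//B3LYP-D3(BJ)/def2-SVP raises the barrier, counted from the separated molecules, by 5.9 kcal/mol; both barriers are in electronic energy in the gas phase.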